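A forecaster of this step could see the structures, the bonds that change, the level of theory and the medium. What it could not see was any number of the calculation. The reaction as drawn is `FC(F)(F)[C:9]#[N+:3][O-:6].COc1ccc(C[C:5]#[CH:2])cc1>>COc1ccc(C[c:5]2[c:9](C(F)(F)F)[n:3][o:6][cH:2]2)cc1`. As drawn, from left to right, this step is a 1,3-dipolar cycloaddition of a nitrile oxide to an alkyne. Partner A is `[O-:6][N+:3]#[C:9]C(F)(F)F`, which bears N3, O6 and C9, and partner B is `[CH:2]#[C:5]Cc1ccc(OC)cc1`, which bears C2 and C5. In partner A, C9 carries the trifluoromethyl group and is triply bonded to N3, which is bonded in turn to O6, the atom with the formal negative charge. In partner B, C2 is the terminal alkyne carbon with its hydrogen, and C5 is the internal alkyne carbon, joined through a methylene group to a benzene ring with a methoxy group at the para position. The drawing pairs C9 with C5 and O6 with C2, so two bonds form, C9-C5 and O6-C2. The product is a five-membered ring that bears the trifluoromethyl group and the methoxybenzyl group on neighbouring ring carbons.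

The forecaster reasoned that the trifluoromethyl group would make the nitrile oxide a good electron acceptor. It judged the alkyne to be close to an ordinary terminal alkyne. The forecaster expected the filled pi orbital of the alkyne to feed the empty orbital of the dipole, with the largest coefficient of that orbital on C9. From this the forecaster inferred a shorter distance for C9-C5 than for O6-C2 at the transition state. The forecaster also expected a strongly exothermic step, and it concluded that the transition state should be early. Both bonds should still be long there, and the fragments should be only gently bent. The forecaster guessed a barrier suited to a highly activated fluorinated nitrile oxide and an ordinary alkyne, and it guessed a value for each of the two distances.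

The calculation locates a saddle point with a single imaginary frequency of 422i cm-1, and the reacting atoms form a ring of five atoms there. The motion along that mode involves both forming bonds: C9-C5 makes up 63% of the stretching of the two forming bonds in the imaginary mode, and O6-C2 makes up 37% of the stretching of the two forming bonds in the imaginary mode. The carbon-carbon contact comes next: the optimised structure has C9-C5 measuring 2.26 Å at the transition state. The forecast of 2.15 Å for C9-C5 is 0.11 Å shorter than the calculated value and counts as a hit. The carbon-oxygen contact in the same structure shows O6-C2 measuring 2.32 Å. The forecast of 2.40 Å for O6-C2 is 0.08 Å longer than the calculated value and counts as a hit. Ring closure brings C9-C5 measuring 1.43 Å at the product end of the path and O6-C2 measuring 1.35 Å.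

The bond orders are of Wiberg's kind, in the IAO basis and the charges are IAO charges, at B3LYP-D3(BJ)/def2-SVP. In these terms the saddle point has a C9-C5 bond order of 0.27 at the transition state and an O6-C2 bond order of 0.21. The bonds already present in the reacting ring carry an N3-O6 bond order of 1.47, a C9-N3 bond order of 2.09 and a C5-C2 bond order of 2.59. Measured against the whole path, C9-C5 stands at 22% of its change in bond order, and O6-C2 stands at 18% of its change in bond order. At the transition state, C9-C5 and O6-C2 are about equally far along, with a synchronicity of 0.91 at the transition state. Along the path the bonds change in one stage. The two forming bonds have made 20% of their change in bond order on average at the transition state. The blind forecast that the transition state would be early holds: the transition state is early.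

For the energies, unless something else is named, an energy here is an electronic energy with zero-point energy at ωB97M-V/def2-TZVP on geometries from B3LYP-D3(BJ)/def2-SVP in the gas phase, and a barrier is counted from the separated molecules. The frontier orbitals of the two partners pair up in two ways, and the gap from the HOMO of partner B to the LUMO of partner A at B3LYP-D3(BJ)/def2-SVP, 5.0 eV, is smaller than the gap from the HOMO of partner A to the LUMO of partner B at B3LYP-D3(BJ)/def2-SVP, 8.0 eV. Charge crosses between the partners: partner B has given up 0.06 e of charge at the transition state, and partner A has taken up 0.06 e of charge at the transition state. Over the whole step, the calculation comes to a reaction energy of -86.0 kcal/mol in electronic energy with zero-point energy between the separate, relaxed molecules of the two sides at ωB97M-V/def2-TZVP//B3LYP-D3(BJ)/def2-SVP in the gas phase. The height of the saddle point has two parts: the price of bending each partner into its saddle-point shape, and the attraction between the bent partners. The 18.2 kcal/mol of electronic energy to distort partner A, the 6.8 kcal/mol of electronic energy to distort partner B and the electronic interaction energy of -17.8 kcal/mol between them add up to the barrier of 7.2 kcal/mol in electronic energy above the separated molecules at B3LYP-D3(BJ)/def2-SVP in the gas phase. The last figure is the climb itself: the calculation reaches a barrier in electronic energy with zero-point energy above the separated molecules at ωB97M-V/def2-TZVP//B3LYP-D3(BJ)/def2-SVP in the gas phase that comes to 12.9 kcal/mol. The blind forecast of 13.0 kcal/mol for the barrier in electronic energy with zero-point energy above the separated molecules at ωB97M-V/def2-TZVP//B3LYP-D3(BJ)/def2-SVP in the gas phase lies 0.1 kcal/mol over the calculated value and counts as a hit.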